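Notes to self on `C/[N:4]=[N+:9](\C)[N-:8]C(=O)C(F)(F)F.CS[C:2]#[CH:5]>>CS[C:2]1=[CH:5][N:4](C)[N:9](C)[N:8]1C(=O)C(F)(F)F`.

At a glance the forecaster thought that the substituents would decide how unevenly the two new bonds close. As drawn, from left to right, this step is a 1,3-dipolar cycloaddition of an azimine to an alkyne. Partner A is `C/[N:4]=[N+:9](\C)[N-:8]C(=O)C(F)(F)F`, which bears N4, N8 and N9, and partner B is `[CH:5]#[C:2]SC`, which bears C2 and C5.

Reading the drawing: in partner A, N4 and N9 each carry a methyl group, and N8 carries the trifluoroacetyl group. N9 is the central nitrogen, with N4 and N8 as the two ends. In partner B, the methylthio group sits on C2, and C5 is the terminal carbon with its hydrogen. Bonds N4-C5 and N8-C2 form. The product holds a five-membered ring of three nitrogens and two carbons.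

Now the forecaster's route from there. The forecaster reasoned that the trifluoroacetyl group would pull electron density off N8 and make it the weaker nucleophile of the two ends. N4 should then be the end that a nucleophile attacks. The forecaster expected the sulfur lone pair to enrich C5 and leave C2 as the carbon that prefers a nucleophile. N4-C5 should then join the electrophilic end to the enriched carbon, and that bond should run ahead. N8-C2 should lag because it would pair the deactivated nitrogen with the sulfur-bearing carbon. The forecaster expected N4-C5 to be noticeably shorter than N8-C2 at the transition state.

The forecaster judged the acylated azimine to be a fairly reactive partner and the alkyne a reasonably matched one, and it reasoned from this pairing to a figure for the enthalpy barrier. The forecaster expected a strongly exothermic closure, and it judged that the forming bonds would be partly developed at the saddle point; it concluded that the transition state would be central.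

On to the calculation, geometry first. The path has a single stage. Its saddle point has N4-C5 at 1.96 Å at the transition state. The forecast of 2.20 Å for N4-C5 was 0.24 Å too long. The other contact comes in at N8-C2 at 2.45 Å. The forecast of 2.45 Å for N8-C2 was exactly right, which counts as a hit. For comparison, the finished ring has N4-C5 at 1.40 Å at the product end of the path and N8-C2 at 1.45 Å.

Bond orders are Wiberg bond orders in the IAO basis, at B3LYP-D3(BJ)/def2-SVP. The two new contacts show a bond order of 0.42 for N4-C5 at the transition state and a bond order of 0.19 for N8-C2. The old bonds inside each partner stand at a bond order of 1.34 for N4-N9 and a bond order of 2.35 for C5-C2. N4-C5 has covered 38% of the way to its product bond order, and N8-C2 has covered 19% of the way to its product bond order. On average the two forming bonds stand at 29% of their change in bond order. The blind forecast that the transition state would be central does not hold: the saddle point is early. On the sequence along the path, along the path N4-C5 changes before N8-C2.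

Energies now. For the record, unless something else is named, an energy here is an enthalpy at PBE0-D3(BJ)/def2-TZVP on geometries from B3LYP-D3(BJ)/def2-SVP in the gas phase, and a barrier is counted from the separated molecules. Starting with the frontier orbitals of the two molecules, the gap from the HOMO of partner A to the LUMO of partner B at B3LYP-D3(BJ)/def2-SVP, 6.7 eV, is larger than the gap from the HOMO of partner B to the LUMO of partner A at B3LYP-D3(BJ)/def2-SVP, 3.6 eV. Next is the cost of bending each partner into its saddle-point shape: the electronic distortion energy of partner B at B3LYP-D3(BJ)/def2-SVP in the gas phase, 10.8 kcal/mol, is larger than that of partner A, 8.2 kcal/mol. Opposite that cost stands an electronic interaction energy of -13.5 kcal/mol between the two distorted partners at the transition state at B3LYP-D3(BJ)/def2-SVP in the gas phase. The full closure to the ring comes to a reaction energy of -58.7 kcal/mol in enthalpy between the separate, relaxed molecules of the two sides at PBE0-D3(BJ)/def2-TZVP//B3LYP-D3(BJ)/def2-SVP in the gas phase.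

Two barriers remain to write down. The electronic one is a 5.6 kcal/mol barrier in electronic energy above the separated molecules at B3LYP-D3(BJ)/def2-SVP in the gas phase. The one to keep is a 10.1 kcal/mol barrier in enthalpy above the separated molecules at PBE0-D3(BJ)/def2-TZVP//B3LYP-D3(BJ)/def2-SVP in the gas phase. The blind forecast of 17.0 kcal/mol for the barrier in enthalpy above the separated molecules at PBE0-D3(BJ)/def2-TZVP//B3LYP-D3(BJ)/def2-SVP in the gas phase was 6.9 kcal/mol too high.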